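In `CC/[CH:4]=[N+:5](\C)[CH2-:3].C[C:1]#[C:7]Br>>CC[C@@H:4]1[N:5](C)[CH2:3][C:7](Br)=[C:1]1C` the bonds that have to be made are C4-C1 and C3-C7, and none of the bonds present in the two reactants is lost outright.

The step drawn here, read from left to right, is a 1,3-dipolar cycloaddition of an azomethine ylide to an alkyne.

The ylide `[CH2-:3]/[N+:5](C)=[CH:4]/CC` supplies the three atoms C4, N5 and C3. As drawn, C4 and N5 are joined by a double bond, N5 carries the formal positive charge and C3 carries the formal negative charge. C3 is a methylene end, bearing two hydrogens beside its bond to N5. C4 bears one hydrogen and an ethyl group, and N5 bears a methyl group. The alkyne `C[C:1]#[C:7]Br` supplies the two atoms C1 and C7, joined by a triple bond. C1 bears a methyl group and C7 bears a bromine atom. The two ends of the alkyne thus carry different groups, as do the two carbon ends of the ylide.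

The drawing pairs these ends in one way. The new bond C4-C1 joins the carbon with the ethyl group to the carbon with the methyl group, and the new bond C3-C7 joins the methylene end to the carbon with the bromine atom. In the product `CC[C@H:4]1[C:1](C)=[C:7](Br)[CH2:3][N:5]1C` the ring runs from C4 through N5, C3, C7 and C1 back to C4. C4-N5 drops to a single bond, and N5 is a neutral amine nitrogen that keeps its methyl group. C1-C7 is a double bond in the product, with the methyl group on C1 and the bromine atom on C7. C3-N5 is drawn as a single bond on both sides of the arrow. The formal charges of the ylide are absent from the product as drawn. C4 is now a saturated ring carbon with its hydrogen and ethyl group, and it is drawn as a stereocentre. C3 keeps its two hydrogens and stands between N5 and C7. The ethyl and methyl groups stand on neighbouring ring atoms, C4 and C1.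

At the saddle point the reacting atoms form a ring of five atoms: C4, N5, C3, C7 and C1. How far have C4-C1 and C3-C7 come at that saddle point, and where does this step stand in its class?

At B3LYP-D3(BJ)/def2-SVP in the gas phase: electronic energies, counted from the complex of the two partners; a bond's progress is the share made of its change in Wiberg bond order between the path's two ends. The step has a barrier of 2.2 kcal/mol and a reaction energy of -84.9 kcal/mol. The saddle point has C4-C1 at 2.80 Å (bond order 0.10) and C3-C7 at 2.66 Å (bond order 0.12). On the mean the two forming bonds have come 11% of their way at the saddle point; the 123 steps of its class computed alike show a median of 21%, eight of ten between 15% and 23%: this step lies under the lower end of that span. Cut in two at their median reaction energy, -67.2 kcal/mol, these steps part so: the more downhill half has its saddle points at a median of 19%, the other half at 22%: in this class the bonds have come less far at the saddle points of the more downhill steps; this step is of the more downhill half. Beside two other classes computed alike, from the most downhill on, each with its median reaction energy and the median of how far the bonds have come at its saddle points: this step's class, 123 steps: -67.2 kcal/mol, 21%; a Claisen-type [3,3]-sigmatropic rearrangement of an allyl vinyl or allyl aryl ether, sulfide or amine, 2,117 steps: -16.3 kcal/mol, 44%; a Diels-Alder reaction of an azine with an alkene, 210 steps: -7.0 kcal/mol, 42%. On a next step of this step's class allow for 6 points to either side of the class's median: eight of ten or more of its steps lie within that; less far the more downhill that next step is. At the more reliable ωB97M-V/def2-TZVP the median reaction energy for the Diels-Alder reaction of an azine with an alkene would be about -13 kcal/mol in place of -7.0 kcal/mol.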